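A: Both reactants share one core: a four-membered ring with a carbonyl group and an exocyclic double bond. Drawn with labels, the reaction of one of them is `O=[C:6]1[CH2:9]/[C:2](=C\OC(F)(F)F)[O:7]1>>O=[C:6]=[O:7].FC(F)(F)OC=[C:2]=[CH2:9]`. C9-C6 joins the ring methylene to the carbonyl carbon, and O7-C2 joins the ring oxygen to the carbon that bears the exocyclic double bond. Both bonds break in the same step, and carbon dioxide leaves an allene behind. C9-C2 rises to a double bond, and C6-O7 rises to a double bond.

B: And what differs?

A: One group. `O=[C:6]1[CH2:9]/[C:2](=C\OC(F)(F)F)[O:7]1` carries a trifluoromethoxy group, and `CC(C)O/C=[C:2]1\[CH2:9][C:6](=O)[O:7]1` carries an isopropoxy group. The oxygen of that group is bonded to the outer carbon of the exocyclic double bond, and that carbon is bonded to C2. The group therefore stands off the ring, one carbon away from C2.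

B: Two things are open, then. How high is the barrier for each member? And where does the swap show at the transition state: at the bond on C2, or at the bond across the ring?

A: Energies come in here: unless something else is named, an energy here is an electronic energy at ωB97M-V/def2-TZVP on geometries from B3LYP-D3(BJ)/def2-SVP in the gas phase and a barrier is counted from the reactant at its lowest located minimum. In the calculation, from the trifluoromethoxy member to the isopropoxy member the barrier in electronic energy above the reactant at its lowest located minimum at ωB97M-V/def2-TZVP//B3LYP-D3(BJ)/def2-SVP in the gas phase goes down by 4.7 kcal/mol, from 56.0 kcal/mol to 51.3 kcal/mol.

B: Take the transition states bond by bond. The exocyclic carbon hangs on C2. How long is O7-C2 in each?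

A: O7-C2 at the transition state of the trifluoromethoxy member, 2.05 Å, is shorter than that bond at the transition state of the isopropoxy member, 2.09 Å.

B: And C9-C6, across the ring?

A: The optimised structures show a C9-C6 distance of 1.87 Å at the transition state of the trifluoromethoxy member and a C9-C6 distance of 1.84 Å at the transition state of the isopropoxy member.

B: Now for progress, where the bond orders are of Wiberg's kind, in the IAO basis, at B3LYP-D3(BJ)/def2-SVP. Which of the two breaking bonds has come further in each member?

A: At the transition state of the trifluoromethoxy member, C9-C6 is less advanced than O7-C2, and at the transition state of the isopropoxy member, O7-C2 is further along than C9-C6.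

B: Where do the transition states stand on the path, and how evenly do the two bonds change?

A: The transition state is late in both members, and the two members are about the same in the mean share of their change in bond order that the two breaking bonds have made and the synchronicity, all at the transition state.

B: Where does the step end for each member?

A: With carbon dioxide and the allene apart, the reaction energy in electronic energy between the separate, relaxed molecules of the two sides at ωB97M-V/def2-TZVP//B3LYP-D3(BJ)/def2-SVP in the gas phase for the trifluoromethoxy member, 0.9 kcal/mol, is higher than that for the isopropoxy member, -0.2 kcal/mol.

B: And the barriers from the method that supplied the geometries?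

A: Those are computed too: the barrier in electronic energy above the reactant at its lowest located minimum at B3LYP-D3(BJ)/def2-SVP in the gas phase for the isopropoxy member, 47.4 kcal/mol, is lower than that for the trifluoromethoxy member, 52.3 kcal/mol.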